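`C/[N:9]=[CH:8]/[C:7](Oc1ccccc1)=[C:3](/C)[CH3:1]>>C[NH:9]/[CH:8]=[C:7](/Oc1ccccc1)[C:3](C)=[CH2:1]`

`C/[N:9]=[CH:8]/[C:7](C1CCC1)=[C:3](/C)[CH3:1]>>C[NH:9]/[CH:8]=[C:7](/C1CCC1)[C:3](C)=[CH2:1]`

As drawn, from left to right, either reaction is a [1,5] sigmatropic shift of hydrogen from a methyl group, cis to the imine carbon and facing the lone pair of nitrogen, to the nitrogen of a 1-azadiene, giving a dienamine.

The single change between the two structures is the group on C7: a phenyl ring joined through oxygen in the phenoxy member, a four-membered carbon ring joined through one of its carbons in the cyclobutyl member. The remainder of the two reactants is the same. N9 carries a methyl group and is double-bonded to C8, a carbon bearing one hydrogen; C8 is joined to C7, and C7 is double-bonded to C3, which carries two methyl groups. One of these methyl groups contains C1, and H1 is one of the hydrogens on C1. In both reactions the H1-N9 bond forms and the H1-C1 bond breaks. C1-C3 rises to a double bond, C3-C7 drops to a single bond, C7-C8 rises to a double bond, and C8-N9 drops to a single bond. The varied group stands on neither atom that shares H1: C7 gains no bond to a new atom and loses none, and it lies next to C3 and C8, two bonds from C1 and two bonds from N9. Each product keeps the varied group on C7; N9 bears its methyl group and the former H1, and C1 is a terminal methylene on C3, beside the remaining methyl group.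

The geometries come from B3LYP-D3(BJ)/def2-SVP for both kinds of energy, the harmonic frequencies from the same level; at 1.0 kcal/mol or less a gap counts as too close to call; every barrier below is computed at B3LYP-D3(BJ)/def2-SVP in the gas phase; the two barriers have one kind of zero: the reactant at its lowest located minimum; the zero-point-corrected energy is the electronic energy plus the zero-point energy of the harmonic vibrations.

In electronic energy, the phenoxy member has a barrier of 27.2 kcal/mol and the cyclobutyl member one of 23.8 kcal/mol: the cyclobutyl member has the lower one, by 3.4 kcal/mol.

The phenoxy member's barrier stands at 24.4 kcal/mol and the cyclobutyl member's at 20.9 kcal/mol in the zero-point-corrected energy: the two lie 3.5 kcal/mol apart, and the cyclobutyl member has the lower barrier.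

The barriers move by -2.8 kcal/mol for the phenoxy member and by -2.9 kcal/mol for the cyclobutyl member between electronic energy and the zero-point-corrected energy; the gap, the cyclobutyl member's barrier less the phenoxy member's, goes from -3.4 kcal/mol to -3.5 kcal/mol: a move of 0.1 kcal/mol.

Taking the counted pairs of the class together, 59 pairs of 47 reactions, a barrier's move has a median size of 2.8 kcal/mol, a gap's move one of 0.1 kcal/mol, and eight of ten gaps move by no more than 0.2 kcal/mol; where the gap is called in electronic energy, in 44 pairs, the order holds in the zero-point-corrected energy in 43, turns in none and is too close to call in 1; this pair is among those counted.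

With a further pair of the class in view, the estimate of the gap in the zero-point-corrected energy is the gap in electronic energy, to within 0.2 kcal/mol in eight cases of ten; against a gap's 0.1 kcal/mol, a barrier's own median move is 2.8 kcal/mol: twice as much or more; none of these numbers says how accurate the harmonic treatment is.

Worked on this pair: a move of 0.1 kcal/mol, within the 0.2 kcal/mol that eight of ten keep; the cyclobutyl member has the lower barrier in electronic energy and in the zero-point-corrected energy alike: the order holds.

How often such an estimate holds was counted on some computed cases of the class; for further cases it may hold less often.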